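Notes to self on `C[C:1](C)=[C:4](N)N[CH:5](C)C>>C[CH:1](C)/[C:4](N)=[NH+]\[C-:5](C)C`. Reading the reactant `C[C:1](C)=[C:4](N)N[CH:5](C)C` as drawn: C1 is an alkene carbon with two methyl groups, double-bonded to C4. C4 bears an amino group and a second nitrogen, and that nitrogen is bonded to C5. C5 is the central carbon of an isopropyl group: two methyls and the hydrogen H5.

In the product `C[CH:1](C)/[C:4](N)=[NH+]\[C-:5](C)C`, the former H5 sits on C1, so C1-H5 forms and C5-H5 breaks. C4-C1 drops to a single bond, and C4 is drawn double-bonded to the bridging nitrogen instead. The drawing puts a formal positive charge on that nitrogen and a formal negative charge on C5. Everything stays in one molecule.

Counting the atoms involved: C1, C4, the nitrogen, C5 and H5 make a ring of five atoms at the transition state.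

Questions to put to the saddle point. How close is H5 to each carbon? How far has each of the two bonds to H5 changed? What is left of the double bond between C4 and C1? How high is the barrier, and how does a product with separated formal charges compare in energy with the reactant?

Distances: the calculation gives C1-H5 at 1.33 Å and C5-H5 at 1.60 Å at the transition state.

A definition is needed next: by bond order is meant the Wiberg bond order in the IAO basis, by charge the IAO charge, at B3LYP-D3(BJ)/def2-SVP on the data set's geometries. The calculation gives a bond order of 0.53 for C1-H5 at the transition state and a bond order of 0.37 for C5-H5. On how far each has come: C1-H5 stands at 58% of its change in bond order, and C5-H5 stands at 61% of its change in bond order. On the comparison of the two: C5-H5 and C1-H5 are about equally far along at the transition state. The calculation also gives a synchronicity of 0.97 at the transition state. For the former double bond it gives a bond order of 1.15 for C4-C1 at the transition state. On where the whole picture stands between the two sides: the saddle point is central.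

Does the hydrogen carry charge at that geometry? The calculation gives 0.14 e on H5 at the transition state, with -0.13 e on C5 and -0.17 e on C1.

Now the energies, with the convention stated once: the level is B3LYP-D3/TZVP in the gas phase and the energies are given in electronic energy, unless something else is named; a barrier is counted from the reactant as the data set optimised it on its own. The energies are the RGD1 data set's own, at B3LYP-D3/TZVP; the set assigned the saddle point to this reaction with a trained classifier and reports no path followed from it at a DFT level; bond orders and charges are ours, at B3LYP-D3(BJ)/def2-SVP on the data set's geometries. For the forward direction the calculation gives a barrier of 55.8 kcal/mol in electronic energy at B3LYP-D3/TZVP in the gas phase (above the reactant as the data set optimised it on its own). Comparing the two sides, it gives a 35.4 kcal/mol reaction energy in electronic energy at B3LYP-D3/TZVP in the gas phase (between the molecules of the two sides, each as the data set optimised it on its own). For the way back, the calculation gives a reverse barrier in electronic energy at B3LYP-D3/TZVP in the gas phase (above the product as the data set optimised it on its own) that comes to 20.4 kcal/mol.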